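`CS(=O)(=O)[N:7]=[N+:9]=[N-:2].CC(C)(C)OC[C:6]#[CH:4]`

The methylsulfonyl group sits on N7 of `CS(=O)(=O)[N:7]=[N+:9]=[N-:2]`, N9 is the middle nitrogen, and N2 is the bare terminal nitrogen. In `CC(C)(C)OC[C:6]#[CH:4]` the tert-butoxymethyl group sits on C6, and C4 is the alkyne end that carries a hydrogen.

Each end of the azide has to meet one end of the alkyne, and there are two ways to pair them. On the substituted carbon at terminal nitrogen path, N7-C4 and N2-C6 form: `CS(=O)(=O)[N:7]=[N+:9]=[N-:2].CC(C)(C)OC[C:6]#[CH:4]>>CC(C)(C)OC[c:6]1[n:2][n:9][n:7](S(C)(=O)=O)[cH:4]1`. On the substituted carbon at substituted nitrogen path, N7-C6 and N2-C4 form: `CS(=O)(=O)[N:7]=[N+:9]=[N-:2].CC(C)(C)OC[C:6]#[CH:4]>>CC(C)(C)OC[c:6]1[n:7](S(C)(=O)=O)[n:9][n:2][cH:4]1`. Each product is a five-membered ring of three nitrogens and two carbons. In `CC(C)(C)OC[c:6]1[cH:4][n:7](S(C)(=O)=O)[n:9][n:2]1` the sulfonyl-bearing N7 is bonded to the hydrogen-bearing C4, while in `CC(C)(C)OC[c:6]1[cH:4][n:2][n:9][n:7]1S(C)(=O)=O` N7 is bonded to C6, which carries the side chain.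

The forecaster reasoned that the sulfonyl group would make the azide the electron-poor component. It expected the main orbital interaction to run from the filled alkyne orbital into the empty azide orbital. The forecaster assumed that the empty orbital would be concentrated on N7 (a mistake, as in an azide it is larger on the terminal nitrogen, N2) and the filled one on C4. It inferred that the best match would pair N7 with C4 and N2 with C6. The forecaster argued that the side chain on C6 and the sulfonyl group on N7 would be forced side by side on the rival path. The forecaster expected that the substituted carbon at terminal nitrogen path would have the lower barrier. It reasoned that the two arguments coincided and would open a gap between the barriers.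

Energies are given in electronic energy at ωB97M-V/def2-TZVP//B3LYP-D3(BJ)/def2-SVP in the gas phase, unless something else is named, and a barrier is counted from the separated molecules. The blind forecast that the substituted carbon at terminal nitrogen path would have the lower barrier does not hold: the barrier in electronic energy above the separated molecules at ωB97M-V/def2-TZVP//B3LYP-D3(BJ)/def2-SVP in the gas phase on the substituted carbon at substituted nitrogen path, 16.6 kcal/mol, is lower than that on the substituted carbon at terminal nitrogen path, 18.3 kcal/mol. On the size of the separation, the blind forecast of 2.5 kcal/mol for the gap by which the substituted carbon at terminal nitrogen path would lie below the other, both barriers taken in electronic energy above the separated molecules at ωB97M-V/def2-TZVP//B3LYP-D3(BJ)/def2-SVP in the gas phase, came out 4.2 kcal/mol too large.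

Next, the two transition states. Bond orders are Wiberg bond orders in the IAO basis, at B3LYP-D3(BJ)/def2-SVP. Take the pair N7-C4 and N2-C6 on the substituted carbon at terminal nitrogen path. N7-C4 has made 22% of its change in bond order at the transition state of the substituted carbon at terminal nitrogen path, and N2-C6 has made 22% of its change in bond order. At the transition state of the substituted carbon at terminal nitrogen path, N7-C4 and N2-C6 are about equally far along. Then the pair N7-C6 and N2-C4 on the substituted carbon at substituted nitrogen path. N7-C6 has made 20% of its change in bond order at the transition state of the substituted carbon at substituted nitrogen path, and N2-C4 has made 28% of its change in bond order.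

Between the two paths, the substituted carbon at substituted nitrogen path is favoured over the substituted carbon at terminal nitrogen path, of the paths computed. In numbers, the barrier in electronic energy above the separated molecules at ωB97M-V/def2-TZVP//B3LYP-D3(BJ)/def2-SVP in the gas phase of the substituted carbon at substituted nitrogen path lies 1.7 kcal/mol below that of the substituted carbon at terminal nitrogen path.

How far along are the forming bonds overall? The mean share of their change in bond order that the two forming bonds have made at the transition state of the substituted carbon at terminal nitrogen path, 22%, and that at the transition state of the substituted carbon at substituted nitrogen path, 24%, are about the same. As for where the saddle points sit on the path, the transition state is early in both paths. For the balance between the two forming bonds, the synchronicity at the transition state of the substituted carbon at substituted nitrogen path, 0.83, is smaller than that at the transition state of the substituted carbon at terminal nitrogen path, 1.00. At the product end, the reaction energy in electronic energy between the separate, relaxed molecules of the two sides at ωB97M-V/def2-TZVP//B3LYP-D3(BJ)/def2-SVP in the gas phase on the substituted carbon at terminal nitrogen path, -68.4 kcal/mol, and that on the substituted carbon at substituted nitrogen path, -68.3 kcal/mol, are about the same. Last comes the second pair of barriers: the barrier in electronic energy above the separated molecules at B3LYP-D3(BJ)/def2-SVP in the gas phase on the substituted carbon at substituted nitrogen path, 6.0 kcal/mol, is lower than that on the substituted carbon at terminal nitrogen path, 12.3 kcal/mol.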